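Which groups sit on the reacting atoms? The nitrone `C/[N+:2]([O-:3])=[CH:9]/c1ccc(Cl)cc1` has a methyl group on N2 and a para-chlorophenyl group on C9. As drawn, these two groups stand trans across the double bond between C9 and N2. O3 is the nitrone's oxygen, with a negative formal charge, and N2 has a positive one. The alkene `C/[CH:7]=[CH:5]/[N+](=O)[O-]` has a nitro group on C5 and a methyl group on C7, and these two groups also stand trans across their double bond as drawn.

What stands on the other side of the arrow? The two molecules have become the single molecule `C[N:2]1[O:3][C@H:5]([N+](=O)[O-])[C@@H:7](C)[C@H:9]1c1ccc(Cl)cc1`. The step drawn here, read from left to right, is a 1,3-dipolar cycloaddition of a nitrone to an alkene.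

Which bonds are new? Two bonds form. C9-C7 joins the aryl-bearing carbon of the nitrone to the methyl-bearing carbon of the alkene. O3-C5 joins the nitrone's oxygen to the nitro-bearing carbon of the alkene.

Which bonds are gone? The two double bonds of the reactants are gone as double bonds: C9-N2 drops to a single bond, and C7-C5 drops to a single bond.

What does the product's drawing add? Its new ring has five members: N2, O3, C5, C7 and C9. N2 and O3 are neutral in this ring, with the formal charges of the nitrone gone from both. The drawing also fixes a configuration at each of the three ring carbons C5, C7 and C9.

The geometries, the harmonic frequencies and the energies all come from one level, B3LYP-D3(BJ)/def2-SVP in the gas phase; throughout this class two molecules become one; the two reaction energies told here are taken between the separate, relaxed molecules of the two sides, as the product side's energy less the reactant side's; free energies are for ideal gases at 298.15 K, each species at 1 atm.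

For this step the calculation gives a reaction energy of -27.1 kcal/mol in electronic energy and of -9.6 kcal/mol in free energy: its correction is +17.5 kcal/mol.

+14.7 kcal/mol is the entropy term by itself: two freely moving molecules have become one, which trades translation and rotation for vibration; the rest of the correction, +2.8 kcal/mol, is zero-point energy and thermal enthalpy.

Leaving the class aside and counting all 22,021 computed steps in which two molecules become one, none larger than 28 non-hydrogen atoms, the correction has a median of +18.1 kcal/mol, and four in five lie between +16.1 kcal/mol and +19.7 kcal/mol; so a step of no known class is estimated by its electronic reaction energy plus 18.1 kcal/mol, with 2.0 kcal/mol as the margin. The margin is too narrow for some kinds of joining, though, whose correction is only about 15 kcal/mol.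

In this class by itself 493 steps are counted: a median correction of +17.5 kcal/mol, with four in five from +16.6 kcal/mol to +18.5 kcal/mol; this step's own correction lies inside that range.

On a further step of the class the estimate of the reaction energy in free energy is its electronic reaction energy plus 17.5 kcal/mol, give or take 1.0 kcal/mol, that range's farthest reach from its median; a margin here is on the correction alone, not on the reaction energy's own accuracy.

Worked on this step, the rule by the count of molecules gives -9.0 kcal/mol; computed: -9.6 kcal/mol; 0.6 kcal/mol apart, inside the count's margin of 2.0 kcal/mol.

With the class's median, -27.1 kcal/mol plus 17.5 kcal/mol, the estimate for this step, -9.6 kcal/mol, meets the computed value to the tenth; of the two the class's rule lands nearer.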